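Let us start with what is on the board: `CC(=O)/[CH:7]=[N+:6](\C)[CH2-:3].COC[CH:5]=[CH2:9]>>COC[C@@H:5]1[CH2:3][N:6](C)[C@@H:7](C(C)=O)[CH2:9]1`. On the left, C7 carries the acetyl group and is double-bonded to N6. N6 carries a methyl group and the formal positive charge. C3 is a bare methylene end with the formal negative charge. On the alkene, C5 carries the methoxymethyl group, and C9 is the terminal methylene. As drawn, from left to right, this step is a 1,3-dipolar cycloaddition of an azomethine ylide to an alkene. Two bonds form, C7-C9 and C3-C5, and C9-C5 and C7-N6 each drop to a single bond. The product as drawn holds a five-membered ring with one nitrogen in it. The saddle point we are following is the exo one, with the acetyl carbonyl group s-cis to the C7-N6 double bond.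

What could we say before any calculation? The forecaster reasoned that the acetyl group on C7 would spread the ylide charge and lower the ylide's energy. That should raise the barrier against a bare ylide. That should also make the reaction less exothermic, because some of the delocalization would be lost at C7. The forecaster reasoned that the alkene carries no activating group, so no strong orbital matching should speed the addition. The forecaster expected a barrier clearly above that of an activated alkene. The forecaster expected a downhill reaction, since two new carbon-carbon sigma bonds would replace one pi bond and a delocalized ylide.

Now we need an energy. Here the level is ωB97M-V/def2-TZVP//B3LYP-D3(BJ)/def2-SVP in the gas phase, energies are told in electronic energy and a barrier is measured from the separated molecules, save where something else is named. Our saddle point stands at a barrier of 3.5 kcal/mol above the separated molecules, in electronic energy at ωB97M-V/def2-TZVP//B3LYP-D3(BJ)/def2-SVP in the gas phase. As for the height of the climb, the blind forecast of 17.0 kcal/mol for the barrier in electronic energy above the separated molecules at ωB97M-V/def2-TZVP//B3LYP-D3(BJ)/def2-SVP in the gas phase proved 13.5 kcal/mol too high.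

That is one number for this saddle point, and we can write several others beside it. Zero-point energy is the vibrational energy that a molecule keeps even in its lowest state. With that term in place we have a barrier of 5.1 kcal/mol above the separated molecules, in electronic energy with zero-point energy at ωB97M-V/def2-TZVP//B3LYP-D3(BJ)/def2-SVP in the gas phase. Next on the board comes a barrier of 4.6 kcal/mol above the separated molecules, in enthalpy at ωB97M-V/def2-TZVP//B3LYP-D3(BJ)/def2-SVP in the gas phase. Free energy is the next rung, and going from electronic energy to free energy (harmonic, 1 atm) at B3LYP-D3(BJ)/def2-SVP in the gas phase raises the barrier, counted from the separated molecules, by 14.0 kcal/mol. The barrier itself comes out as a barrier of 17.5 kcal/mol above the separated molecules, in free energy (harmonic, 1 atm) at ωB97M-V/def2-TZVP//B3LYP-D3(BJ)/def2-SVP in the gas phase. Treating the low modes after Grimme, we write a barrier of 18.4 kcal/mol above the separated molecules, in free energy (low modes after Grimme, 1 atm) at ωB97M-V/def2-TZVP//B3LYP-D3(BJ)/def2-SVP in the gas phase. Changing the standard state gives a barrier of 15.6 kcal/mol above the separated molecules, in free energy (harmonic, 1 M) at ωB97M-V/def2-TZVP//B3LYP-D3(BJ)/def2-SVP in the gas phase. With both changes we arrive at a barrier of 16.5 kcal/mol above the separated molecules, in free energy (low modes after Grimme, 1 M) at ωB97M-V/def2-TZVP//B3LYP-D3(BJ)/def2-SVP in the gas phase.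

So far our count has started from the separated molecules. The two partners also form a complex, and that gives us a second place to start. From there we have a barrier of 7.6 kcal/mol above the complex of the two partners, in electronic energy at ωB97M-V/def2-TZVP//B3LYP-D3(BJ)/def2-SVP in the gas phase. The same start in free energy gives a barrier of 10.0 kcal/mol above the complex of the two partners, in free energy (low modes after Grimme, 1 atm) at ωB97M-V/def2-TZVP//B3LYP-D3(BJ)/def2-SVP in the gas phase.

Now the gap between the two zeros: counted from the complex of the two partners the barrier in electronic energy at B3LYP-D3(BJ)/def2-SVP in the gas phase is 5.0 kcal/mol higher than counted from the separated molecules. One caution: in a basis of this size each partner borrows the other's basis functions once the two are close, which lowers the complex and the transition state by a few kcal/mol against the separated molecules (basis-set superposition).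

Where does the step lead? The path ends with a reaction energy that comes to -49.5 kcal/mol between the minima at the two ends of the path, in electronic energy at ωB97M-V/def2-TZVP//B3LYP-D3(BJ)/def2-SVP in the gas phase. The geometry level has a reaction energy that comes to -41.0 kcal/mol between the minima at the two ends of the path, in electronic energy at B3LYP-D3(BJ)/def2-SVP in the gas phase. The step brings a reaction energy that comes to -62.1 kcal/mol between the separate, relaxed molecules of the two sides, in electronic energy at ωB97M-V/def2-TZVP//B3LYP-D3(BJ)/def2-SVP in the gas phase. The blind forecast of -48.0 kcal/mol for the reaction energy in electronic energy between the separate, relaxed molecules of the two sides at ωB97M-V/def2-TZVP//B3LYP-D3(BJ)/def2-SVP in the gas phase proved 14.1 kcal/mol too high.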